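Start from the drawings. The first reactant, `[H]/N=C(/N)[CH:8]=[O:4]`, has an aldehyde group, carbon C8 doubly bonded to O4, and C8 sits directly on an amidine carbon that bears an imine nitrogen and an amino group. The second reactant, `C=[C:7]([O:1]C)[CH3:3]`, has C7 as the central alkene carbon. C7 carries a terminal methylene group, the methoxy oxygen O1 and the methyl carbon C3, and H3 is one of the hydrogens on C3.

The products are `[H]/N=C(/N)[CH:8]([OH:4])[O:1]C` and `C=[C:7]=[CH2:3]`. Setting the two sides next to each other, two bonds form and two break. O1-C8 forms and H3-O4 forms, so the methoxy group and the hydrogen both sit on the former aldehyde. C3-H3 breaks and C7-O1 breaks. C8-O4 drops to a single bond, and C3-C7 rises to a double bond, which leaves C7 with two double bonds. The reacting atoms make a ring of six atoms at the transition state.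

What would one say without numbers? The forecaster reasoned that the enol ether gives up the donation from O1 into its alkene and that the allene product should be costly. It thought the hemiacetal would repay only part of that. The forecaster mistook the amidine group, which is bonded through its carbon and withdraws electrons, for a donor into the carbonyl, and argued from this that C8 should be a poor acceptor for O1. It reasoned that H3 comes from a methyl group with no help from acidity, so a high barrier was expected. The forecaster thought that C7-O1 would lose its partial double-bond character early and should be strongly stretched. It expected O1-C8 to be long and to be the less advanced of the two carbon-oxygen bonds at the saddle point.

The energies are electronic energies at B3LYP-D3/TZVP in the gas phase, each side as the set optimised it, each molecule on its own: the energies and the saddle point come from the RGD1 data set, which assigned the saddle point to this reaction with a trained classifier and reports no path followed from it at a DFT level. Ours are the bond orders (Wiberg, IAO basis) and the IAO charges, at B3LYP-D3(BJ)/def2-SVP on the set's geometries.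

Now the geometry of the ring. The optimised saddle point has O1-C8 at 1.56 Å and H3-O4 at 1.32 Å and C3-H3 at 1.31 Å and C7-O1 at 1.94 Å at the transition state. For the forming carbon-oxygen bond, the forecast of 2.10 Å for O1-C8 is 0.54 Å longer than the calculated value. The forecast of 1.95 Å for C7-O1 is 0.01 Å longer than the calculated value and counts as a hit.

How far has each bond come? On the methoxy side, O1-C8 has made 75% of its change in bond order, and C7-O1 has made 63% of its change in bond order. Concerning these two, the blind forecast that C7-O1 would be further along than O1-C8 at the transition state has the numbers leaning against it: they put O1-C8 ahead, though not by enough on every measure for a firm call. On the hydrogen side, H3-O4 has made 43% of its change in bond order at the transition state, and C3-H3 has made 48% of its change in bond order. Comparing the two forming bonds, O1-C8 is further along than H3-O4 at the transition state. As an overall measure, on average the four forming and breaking bonds stand at 57% of their change in bond order at the transition state, and this is a central transition state.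

Then the energies. The calculation finds a 60.7 kcal/mol barrier above the separate reactants. On that height: the blind forecast of 44.0 kcal/mol for the barrier lies 16.7 kcal/mol under the calculated value. The two sides differ by a reaction energy of 16.2 kcal/mol. For the way back there is a reverse barrier above the separate products that comes to 44.5 kcal/mol.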